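A: Take the groups around the reacting atoms in `C1(C)(NC(C)(CC(Oc2nnc(-c3c(cc(-c4ccnc(OC[CH:8]=[CH2:6])[c:7]4)cc3)O)cc2)C1)C)C>>[CH2:6][C@H:8]1COc2[c:7]1c(-c1ccc(c(c1)O)-c1ccc(nn1)OC1CC(NC(C)(C1)C)(C)C)ccn2`. C7 is a pyridine ring carbon carrying the unpaired electron, flanked by the ring carbon that bears the allyloxy group and the ring carbon that bears the hydroxyphenyl ring. C8 is the inner alkene carbon of the allyl group, joined to the ether methylene, and C6 is its terminal methylene.

B: Which bonds change?

A: C8-C7 forms and C6-C8 turns into a single bond. The drawing shows an attack of an aryl radical on an allyl group that makes a five-membered ring.

B: What would one expect from these structures?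

A: The forecaster reasoned that an aryl radical with its electron in an orbital of high s character should be very reactive. It expected an early transition state since the new bond should be much stronger than the pi bond lost. The forecaster argued that the alkene must swing over the ring for the radical orbital to reach C8, and that this should keep the barrier from vanishing.

B: How far apart are the two carbons at the transition state?

A: The computed structure has a C8-C7 distance of 2.29 Å in the transition state. The forecast of 2.31 Å for C8-C7 is 0.02 Å longer than the calculated value.

B: And in the closed ring?

A: The calculation returns C8-C7 measuring 1.52 Å at the path's product end.

B: What about the alkene bond?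

A: It appears as C6-C8 measuring 1.32 Å at the start of the path, C6-C8 measuring 1.35 Å in the transition state and C6-C8 measuring 1.48 Å in the path's last minimum.

B: How high is the climb?

A: The origin of the structures and energies is OrbMol v2, a neural network potential. Counting starts at the starting minimum, with gas-phase electronic energy. The computation gives a 2.1 kcal/mol barrier. The blind guess of 5.0 kcal/mol for the barrier lies 2.9 kcal/mol over the calculated value. The barrier comes from one initial conformer.

B: Where does the step finish?

A: Computed for the whole step, there is a -33.2 kcal/mol reaction energy from start to end of the path. The potential mimics ωB97M-V in def2-TZVPD.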